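A sceptic starts from the drawing and takes the rest on trust from nobody. Take the reactant end of the path, with each partner holding the bonds it is drawn with: `COC(=O)[N-:3][N+:2](C)=[CH2:8].COCC[C:6]#[CH:5]>>COCC[C:6]1=[CH:5][CH2:8][N:2](C)[N:3]1C(=O)OC`.

On the left, C8 is a methylene end, doubly bonded to N2. N2 bears a methyl group and a formal positive charge, and it is bonded to N3, which bears a formal negative charge and the methyl ester group. The second partner, `[CH:5]#[C:6]CCOC`, has a triple bond between C5 and C6: C5 carries the one hydrogen, and C6 carries the methoxyethyl chain.

As drawn, from left to right, this step is a 1,3-dipolar cycloaddition of an azomethine imine to an alkyne.

Now compare the two sides atom by atom. Two bonds form, C8-C5 and N3-C6. In the drawing C8-N2 drops to a single bond, and C5-C6 is a triple bond on the left and a double bond on the right. The drawn product holds a five-membered ring with two adjacent nitrogens. A drawing shows the two ends and leaves the way between them open, so the calculation has to be asked.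

Here the level is B3LYP-D3(BJ)/def2-SVP in the gas phase, energies are told in electronic energy and a barrier is measured from the complex of the two partners, save where something else is named. By bond order is meant the Wiberg bond order in the IAO basis.

Four atoms deserve watching from here on: C8 and C5 as one pair, N3 and C6 as the other. Where on the way does the transition state lie? The transition state comes at 31% of the stretch of the path in which the bonds change. And how do those two pairs stand at that place? At 31% of the stretch of the path in which the bonds change, the electronic energy at B3LYP-D3(BJ)/def2-SVP in the gas phase is 8.4 kcal/mol above the complex of the two partners, with C8-C5 at 2.24 Å (bond order 0.30), N3-C6 at 2.41 Å (0.19).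

A place on the way is one thing and a height is another. How high is that saddle point? The calculation gives a barrier of 8.4 kcal/mol at B3LYP-D3(BJ)/def2-SVP in the gas phase, in electronic energy, above the complex of the two partners. Beside it stands a barrier of 10.9 kcal/mol at ωB97M-V/def2-TZVP//B3LYP-D3(BJ)/def2-SVP in the gas phase, in electronic energy, above the complex of the two partners.

How far on, counted in bond order, are the two forming bonds at the transition state? At the transition state the two forming bonds stand, on average, at 24% of their change in bond order; under 40% counts as early and over 60% as late, so it is early; the per cent of the stretch measures something else, the place on the way.

The sequence needs its own test, across the whole stretch. Do C8-C5 and N3-C6 change together, or one after the other? Along the path C8-C5 changes before N3-C6. At what place is each of them half changed? C8-C5 is half changed at 43% of the stretch of the path in which the bonds change, and N3-C6 is half changed at 61% of that stretch. Along the path the bonds change in one stage.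

What do C8-C5 and N3-C6 show at the close of that stretch? At 100% of the stretch of the path in which the bonds change, the electronic energy at B3LYP-D3(BJ)/def2-SVP in the gas phase is 49.9 kcal/mol below the complex of the two partners, with C8-C5 at 1.52 Å (bond order 1.00), N3-C6 at 1.55 Å (0.96).

The point at 100% of that stretch is not the path's end: its energy stands 11.8 kcal/mol above the minimum at the product end of the path. Over the whole step the calculation finds a reaction energy of -61.7 kcal/mol at B3LYP-D3(BJ)/def2-SVP in the gas phase, in electronic energy, between the minima at the two ends of the path.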